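`Clc1cccc([N:9]=[N+:7]=[N-:4])c1.NC(=O)[CH:5]=[CH2:6]`

Two bonds have to be made in this step and none has to be cut: N9-C6 forms between the aryl-bearing nitrogen of the azide and the methylene end of the alkene, and N4-C5 forms between the terminal nitrogen and the carbon that carries the amide group. The partners are `Clc1cccc([N:9]=[N+:7]=[N-:4])c1` and `NC(=O)[CH:5]=[CH2:6]`. In the azide, N9 is attached to the chlorophenyl ring, N7 is the central atom with the formal positive charge, and N4 is the terminal atom with the formal negative charge. As drawn, C6-C5 drops to a single bond and N9-N7 drops to a single bond, while both formal charges disappear. The product `NC(=O)[C@@H:5]1[N:4]=[N:7][N:9](c2cccc(Cl)c2)[CH2:6]1` is a ring of five members in which N4 and N7 remain doubly bonded and C5 has become a stereocentre.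

At the saddle point the reacting atoms form a ring of five atoms, with the amide carbonyl group s-cis to the reacting C6-C5 double bond. This saddle point and the minima on both sides of it were optimised at B3LYP-D3(BJ)/def2-SVP in the gas phase; every other level discussed below enters as a single point on those structures. How high is the barrier, and what does the choice of level do to it? For what comes next, energies are given in electronic energy at B3LYP-D3(BJ)/def2-SVP in the gas phase, unless something else is named, and a barrier is counted from the separated molecules.

The shifts are taken first, beginning with the variants of the geometry's own level. Set against B3LYP-D3(BJ)/def2-SVP, B3LYP/def2-SVP//B3LYP-D3(BJ)/def2-SVP raises the barrier, counted from the separated molecules, by 6.7 kcal/mol, both in electronic energy in the gas phase. With the other small basis set, set against B3LYP-D3(BJ)/def2-SVP, B3LYP-D3(BJ)/6-31G(d)//B3LYP-D3(BJ)/def2-SVP lowers the barrier, counted from the separated molecules, by 1.3 kcal/mol, both in electronic energy in the gas phase. With the triple-zeta basis set, set against B3LYP-D3(BJ)/def2-SVP, B3LYP-D3(BJ)/def2-TZVP//B3LYP-D3(BJ)/def2-SVP raises the barrier, counted from the separated molecules, by 3.7 kcal/mol, both in electronic energy in the gas phase. Two further levels remain, both in that triple-zeta basis set. Set against B3LYP-D3(BJ)/def2-SVP, ωB97M-V/def2-TZVP//B3LYP-D3(BJ)/def2-SVP raises the barrier, counted from the separated molecules, by 6.0 kcal/mol, both in electronic energy in the gas phase. Set against B3LYP-D3(BJ)/def2-SVP, ωB97X-D/def2-TZVP//B3LYP-D3(BJ)/def2-SVP raises the barrier, counted from the separated molecules, by 7.8 kcal/mol, both in electronic energy in the gas phase.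

What is shown is confined to this saddle point and these six levels, and no ranking of them is offered. As for the barriers themselves, keeping the structures of the saddle point and of the minima on both sides as B3LYP-D3(BJ)/def2-SVP gave them, the barrier in electronic energy above the separated molecules in the gas phase is 10.1 kcal/mol at B3LYP-D3(BJ)/def2-SVP, 16.8 kcal/mol at B3LYP/def2-SVP, 8.8 kcal/mol at B3LYP-D3(BJ)/6-31G(d), 13.8 kcal/mol at B3LYP-D3(BJ)/def2-TZVP, 16.1 kcal/mol at ωB97M-V/def2-TZVP and 17.9 kcal/mol at ωB97X-D/def2-TZVP.

The same question can be put to the energy of the whole step, from the two separate partners to the ring product. At the geometry's own level the calculation yields a reaction energy in electronic energy between the separate, relaxed molecules of the two sides at B3LYP-D3(BJ)/def2-SVP in the gas phase that comes to -31.6 kcal/mol. The first variant has a reaction energy in electronic energy between the separate, relaxed molecules of the two sides at B3LYP/def2-SVP//B3LYP-D3(BJ)/def2-SVP in the gas phase that comes to -25.3 kcal/mol. Next stands a reaction energy in electronic energy between the separate, relaxed molecules of the two sides at B3LYP-D3(BJ)/6-31G(d)//B3LYP-D3(BJ)/def2-SVP in the gas phase that comes to -32.8 kcal/mol. The triple-zeta single point returns a reaction energy in electronic energy between the separate, relaxed molecules of the two sides at B3LYP-D3(BJ)/def2-TZVP//B3LYP-D3(BJ)/def2-SVP in the gas phase that comes to -24.4 kcal/mol. The fifth level provides a reaction energy in electronic energy between the separate, relaxed molecules of the two sides at ωB97M-V/def2-TZVP//B3LYP-D3(BJ)/def2-SVP in the gas phase that comes to -33.2 kcal/mol. The sixth level has a reaction energy in electronic energy between the separate, relaxed molecules of the two sides at ωB97X-D/def2-TZVP//B3LYP-D3(BJ)/def2-SVP in the gas phase that comes to -31.2 kcal/mol.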